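In `CC[C:7]#[N+:2][N-:4]C.CS(=O)(=O)[C:5]#[N:8]>>CC[c:7]1[n:2][n:4](C)[c:5](S(C)(=O)=O)[n:8]1`, the bonds to be made are C7-N8 and N4-C5; nothing is severed, and C7-N2 and N8-C5, both triple as drawn, end as ring bonds. The step drawn here, read from left to right, is a 1,3-dipolar cycloaddition of a nitrile imine to a nitrile.

Which molecule brings C7, N2 and N4? It is `CC[C:7]#[N+:2][N-:4]C`, the nitrile imine. C7 carries an ethyl group and its triple bond to N2, and N2 bears the positive formal charge. N4, joined to N2, bears the negative formal charge and a methyl group.

Which molecule brings C5 and N8? It is `CS(=O)(=O)[C:5]#[N:8]`, methanesulfonyl cyanide. C5 carries the methylsulfonyl group and its triple bond to N8, and N8 is the terminal atom of the cyano group.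

What stands on the product side? It is `CCc1nc(S(C)(=O)=O)n(C)n1`, a neutral triazole with a five-membered ring of three nitrogens and two carbons.

How are the atoms arranged in that ring? N2 stands between C7 and N4, and N8 stands between C7 and C5. C5, with its methylsulfonyl group, is the ring neighbour of N4, with its methyl group.

The energies are electronic, in the gas phase; one set of geometries, optimised at B3LYP-D3(BJ)/def2-SVP, serves both levels; reaction energies are differences between the separate, relaxed molecules of the two sides. This step's reaction energy reads -96.5 kcal/mol at M06-2X/def2-TZVP and -98.8 kcal/mol at ωB97M-V/def2-TZVP: the reaction energy shifts by -2.3 kcal/mol. In this class, with 63 steps counted, the median shift is -2.6 kcal/mol, with eight of ten between -3.4 kcal/mol and -1.9 kcal/mol; this step is among those counted and lies inside that span. On a further step of the class, take 2.6 kcal/mol off the value at M06-2X/def2-TZVP, and the result estimates its reaction energy at ωB97M-V/def2-TZVP, usually to within 0.8 kcal/mol, as far as that span reaches from the median; the margin tells how well the one level can stand in for the other in this class, not how accurate either is. This step by the rule: -96.5 kcal/mol less 2.6 kcal/mol comes to -99.1 kcal/mol; the calculation at ωB97M-V/def2-TZVP has -98.8 kcal/mol, a gap of 0.3 kcal/mol, inside the margin.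

How often such an estimate holds was counted on some computed cases of the class; for further cases it may hold less often.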